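Methyl groups sit at both ends of the reacting atoms in `C/[N:2]=[CH:6]/[N:4]=[C:9](C)C>>C[N:2]1[C:9](C)(C)[N:4]=[CH:6]1`: one on N2 and two on C9, while C6 bears one hydrogen and N4 carries no group beyond its two bonds to carbon. The reactant `C/N=C/N=C(C)C` is one open-chain molecule, and the product `CN1C=NC1(C)C` is an isomer of it, holding the same atoms in a ring. The step therefore takes place within a single molecule. Steps of two public data sets, computed anew, with the same pattern of forming, breaking and order-changing bonds between the same elements make up its class.

Read along the chain, the reactant has N2 double-bonded to C6, C6 single-bonded to N4, and N4 double-bonded to C9. The two double bonds thus stand on either side of the C6-N4 link, and N2 and C9 are the ends of this stretch of four atoms. The step joins those two ends: C9-N2 forms, and it is the one new bond between heavy atoms. C9-N4 drops to a single bond. C6-N2 drops to a single bond. C6-N4 rises to a double bond. The methyl groups and the hydrogen on C6 stay on the atoms that bear them in the reactant. At the saddle point the reacting atoms form a ring of four atoms.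

New in the product is a four-membered ring, running N2, C9, N4, C6 and back to N2, with its one double bond between N4 and C6. N2 now bears three single bonds, and C9 is a saturated carbon that carries its two methyl groups and both nitrogens.

The geometries come from B3LYP-D3(BJ)/def2-SVP; the barriers, electronic energies in the gas phase, count from the minimum at the reactant end of the path. This step's barrier is 36.7 kcal/mol at M06-2X/def2-TZVP and 34.5 kcal/mol at ωB97M-V/def2-TZVP: it moves by -2.2 kcal/mol. The class's own record, 33 steps computed alike: a median move of -1.9 kcal/mol, eight of ten from -2.3 kcal/mol to -1.4 kcal/mol: this step lies inside that span. Add the class's median to a barrier at M06-2X/def2-TZVP: in eight of ten or more of these steps the sum lay within 0.5 kcal/mol of the barrier at ωB97M-V/def2-TZVP; on a next step of the class allow for as much. For this step the sum is 34.8 kcal/mol and the barrier at ωB97M-V/def2-TZVP 34.5 kcal/mol: 0.3 kcal/mol apart, within the allowance; taken as it is, the barrier at M06-2X/def2-TZVP misses that at ωB97M-V/def2-TZVP by 2.2 kcal/mol; this step is one of the 33 steps counted.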